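For the reaction `O=[c:9]1[o:6][c:3](-c2ccccc2)[n:7][n:1]1-c1cc(F)cc(F)c1>>O=[C:9]=[O:6].Fc1cc(F)cc([N-:1][N+:7]#[C:3]c2ccccc2)c1`, which bonds change between which atoms, and how high is the barrier of this step?

C3 carries a phenyl group and N1 carries a difluorophenyl group, whose two fluorine atoms stand meta to the point of attachment; C9, next to N1, carries a carbonyl oxygen, while O6 and N7 bear no substituent.

As drawn, from left to right, this step is a loss of carbon dioxide from a 1,3,4-oxadiazol-2(3H)-one to a nitrile imine.

The reactant `O=[c:9]1[o:6][c:3](-c2ccccc2)[n:7][n:1]1-c1cc(F)cc(F)c1` is a neutral molecule with a five-membered ring, whose atoms run N1, C9, O6, C3, N7 and back to N1. C9 stands between N1 and O6, and C3 stands between O6 and N7. Two bonds break, C3-O6 and N1-C9, and both lie in the ring. The ring atoms C9 and O6 stay joined and leave as one unit with the carbonyl oxygen. C3, N7 and N1 stay joined as the other fragment, with the phenyl group and the difluorophenyl group still in place. No bond forms between atoms that were apart in the reactant; the remaining changes are changes of bond order. C9-O6 rises to a double bond, and C9 now bears two double-bonded oxygens in carbon dioxide, `O=C=O`. C3-N7 is drawn as a triple bond in `Fc1cc(F)cc([N-:1][N+:7]#[C:3]c2ccccc2)c1`, where C3 bears N7 and the phenyl group, N7 carries a formal positive charge, and N1, bonded to N7 and the difluorophenyl group, carries a formal negative charge.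

On geometries from B3LYP-D3(BJ)/def2-SVP throughout: electronic energies in the gas phase, with barriers from the reactant at its lowest located minimum. At B3LYP-D3(BJ)/def2-SVP this step's barrier is 53.0 kcal/mol, at ωB97M-V/def2-TZVP 59.6 kcal/mol: a move by +6.6 kcal/mol. That move has a median of +5.6 kcal/mol in its class (35 steps computed alike) and runs from +5.1 kcal/mol to +6.7 kcal/mol in eight of ten: this step lies inside that span. For a next step of this class computed alike: add the class's median to the barrier at B3LYP-D3(BJ)/def2-SVP and allow for 1.1 kcal/mol: so near the sum came to the barrier at ωB97M-V/def2-TZVP in eight of ten or more of these steps. Tried on this step: 58.6 kcal/mol expected, 59.6 kcal/mol found at ωB97M-V/def2-TZVP: off by 1.0 kcal/mol, inside the allowance.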